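In the step `O=[C:8]1[C@H:4]2[CH:5]=[C:1](Cl)[C@@H:3]([O:11]1)[C:6](c1cccs1)=[CH:10]2>>O=[C:8]=[O:11].Cl[c:1]1[cH:5][cH:4][cH:10][c:6](-c2cccs2)[cH:3]1`, chlorine stands on C1 and a thienyl group on C6, and both of these carbons are bonded to the reacting atom C3. C3 itself carries one hydrogen and the oxygen O11, while C4, the other reacting ring carbon, carries one hydrogen and C8. The step drawn here, read from left to right, is a retro-Diels-Alder loss of carbon dioxide from the bicyclic adduct of a 2-pyrone and an alkyne.

How is the reactant built? C3 and C4 are its bridgeheads, and three bridges join them: C1 and C5, double-bonded to each other; C6 and C10, also double-bonded to each other; and O11 and C8, a cyclic ester link in which C8 bears the carbonyl oxygen.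

What stands on the product side? There are two separate molecules. One is carbon dioxide, `O=[C:8]=[O:11]`, made up of C8, O11 and the carbonyl oxygen. The other is `Cl[c:1]1[cH:5][cH:4][cH:10][c:6](-c2cccs2)[cH:3]1`, whose benzene ring is built from C1, C5, C4, C10, C6 and C3.

Which bonds are gone, and which are new? C4-C8 breaks and C3-O11 breaks, which cuts the ester bridge away at both bridgeheads. No pair of atoms that stands apart in the reactant is bonded in the products. O11-C8 rises to a double bond in the carbon dioxide.

What becomes of the ring bonds? C1-C5 and C6-C10 are drawn double in the reactant, and C4-C5, C4-C10, C1-C3 and C3-C6 are drawn single there; in the product each of them is a bond of the benzene ring. C3 and C4 are each bonded to three non-hydrogen atoms in the reactant and to two ring carbons in the product.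

By reaction energy is meant the difference between the separate, relaxed molecules of the two sides; the geometries come from B3LYP-D3(BJ)/def2-SVP and stay the same at both levels; the energies are electronic, in the gas phase. The reaction energy of this step is -52.9 kcal/mol at B3LYP/def2-SVP, -47.3 kcal/mol at B3LYP-D3(BJ)/def2-SVP; the shift is +5.6 kcal/mol. For this class (367 counted steps), the same change of level shifts the reaction energy by +5.7 kcal/mol in the median, by +5.4 kcal/mol to +6.4 kcal/mol in eight of ten; among those counted, this step lies inside that span. Given a further step of the class, the reaction energy at B3LYP-D3(BJ)/def2-SVP is estimated as the one at B3LYP/def2-SVP plus 5.7 kcal/mol, allowing 0.7 kcal/mol (how far that span reaches from its median); that margin is on the change of level alone. This step by the rule: -52.9 kcal/mol plus 5.7 kcal/mol comes to -47.2 kcal/mol; at B3LYP-D3(BJ)/def2-SVP the calculation gives -47.3 kcal/mol, 0.1 kcal/mol away, inside the margin.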